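Notes to self on the cycloaddition of the diene `C=C(C)C(=C)F` with the aldehyde `COCC=O`. Start from the drawings. In the labelled diene `C[C:4](=[CH2:1])[C:3](F)=[CH2:7]` the two ends, C1 and C7, are both plain methylene carbons. The inner carbons differ: C4 carries a methyl group and C3 carries a fluorine. In the aldehyde `COC[CH:6]=[O:2]` the carbonyl carbon C6 has one hydrogen and a methoxymethyl group on it, and O2 is the carbonyl oxygen.

The product is `COC[C@H:6]1[CH2:7][C:3](F)=[C:4](C)[CH2:1][O:2]1`, a six-membered ring with one oxygen in it. Two bonds form: C7-C6 forms between the methylene end next to the fluorinated carbon and the carbonyl carbon, and C1-O2 forms between the methylene end next to the methyl-bearing carbon and the oxygen. Around them the drawn bonds shift. C3-C4 rises to a double bond. C7-C3 drops to a single bond, C4-C1 drops to a single bond, and C6-O2 drops to a single bond. C6 ends up as the stereocentre that holds the methoxymethyl group.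

At the saddle point the reacting atoms form a ring of six atoms, and the approach is endo. The saddle point and the minima on both sides were optimised at B3LYP-D3(BJ)/def2-SVP in the gas phase; every other level below is a single point on those geometries.

Open questions for these notes. How high is the barrier at the level of the geometries? What does each of the other levels give for the same saddle point, and which way does each one shift the number?

Convention before any energy: barriers are counted from the separated molecules; unless something else is named they are given in electronic energy, in the gas phase, at B3LYP-D3(BJ)/def2-SVP.

At the geometries' own level the climb comes out as a barrier of 16.0 kcal/mol in electronic energy above the separated molecules at B3LYP-D3(BJ)/def2-SVP in the gas phase. Across the step, the same level has a reaction energy in electronic energy between the separate, relaxed molecules of the two sides at B3LYP-D3(BJ)/def2-SVP in the gas phase that comes to -30.6 kcal/mol.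

Now the two levels whose names begin like that of the geometries' own level. On the same geometries, one of them yields a barrier of 22.6 kcal/mol in electronic energy above the separated molecules at B3LYP/6-31G(d)//B3LYP-D3(BJ)/def2-SVP in the gas phase. As a shift, set against B3LYP-D3(BJ)/def2-SVP, B3LYP/6-31G(d)//B3LYP-D3(BJ)/def2-SVP raises the barrier, counted from the separated molecules, by 6.7 kcal/mol, both in electronic energy in the gas phase. On those geometries again, the other one comes to a barrier of 20.4 kcal/mol in electronic energy above the separated molecules at B3LYP-D3(BJ)/def2-TZVP//B3LYP-D3(BJ)/def2-SVP in the gas phase. Here set against B3LYP-D3(BJ)/def2-SVP, B3LYP-D3(BJ)/def2-TZVP//B3LYP-D3(BJ)/def2-SVP raises the barrier, counted from the separated molecules, by 4.5 kcal/mol, both in electronic energy in the gas phase.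

Next, the two levels that keep the basis set of the geometries. For the first of them, set against B3LYP-D3(BJ)/def2-SVP, PBE0-D3(BJ)/def2-SVP//B3LYP-D3(BJ)/def2-SVP lowers the barrier, counted from the separated molecules, by 2.3 kcal/mol, both in electronic energy in the gas phase. For the second, set against B3LYP-D3(BJ)/def2-SVP, ωB97X-D/def2-SVP//B3LYP-D3(BJ)/def2-SVP raises the barrier, counted from the separated molecules, by 2.8 kcal/mol, both in electronic energy in the gas phase.

The remaining level differs from the home one in both parts of its name, and on the same geometries it comes to a barrier of 20.9 kcal/mol in electronic energy above the separated molecules at M06-2X/6-311+G(d,p)//B3LYP-D3(BJ)/def2-SVP in the gas phase. Against the home number, set against B3LYP-D3(BJ)/def2-SVP, M06-2X/6-311+G(d,p)//B3LYP-D3(BJ)/def2-SVP raises the barrier, counted from the separated molecules, by 4.9 kcal/mol, both in electronic energy in the gas phase.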